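`COC(OC)[N+:7](=[CH2:5])[CH-:4][CH:10]=[C:1](C)[CH3:6]`

The bonds in question are H6-C5 and H6-C6, in the reaction `COC(OC)[N+:7](=[CH2:5])[CH-:4][CH:10]=[C:1](C)[CH3:6]>>COC(OC)[N:7]([CH3:5])/[CH:4]=[CH:10]\[C:1](C)=[CH2:6]`. As drawn, from left to right, this step is a [1,6] shift of hydrogen from a methyl group, cis to the dipole on the far carbon of the vinyl group, to the methylene end of a vinyl azomethine ylide, giving an N-methyl-1-aminodiene.

What is the molecule on the left? It is the open-chain ylide `[CH2:5]=[N+:7]([CH-:4][CH:10]=[C:1](C)[CH3:6])C(OC)OC`, with a formal positive charge on N7 and a formal negative charge on C4. N7 is joined to C5 by a double bond, and C5 carries two hydrogens. N7 also bears a dimethoxymethyl group.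

Where does H6 stand on that side? It stands on C6, one of the two methyl carbons on C1. C1 is joined to C10 by a double bond. The chain between the two carbons that exchange H6 runs C6, C1, C10, C4, N7, C5.

What is the molecule on the right? It is the neutral `[CH2:6]=[C:1](C)/[CH:10]=[CH:4]\[N:7]([CH3:5])C(OC)OC`, with no formal charge on any atom. H6-C5 is a new bond, and C5 is now a methyl carbon on N7. H6-C6 is lost, and C6 is a methylene end.

Which further bonds change in the drawing? C6-C1 rises to a double bond, and C10-C4 rises to a double bond. C1-C10 drops to a single bond, and N7-C5 drops to a single bond. On the right, N7 and C1 stand cis across C10-C4 as drawn.

A reaction energy here is the product side's energy less the reactant side's, taken between the reactant and the product, each at its lowest located minimum; the class is one in which one molecule becomes another; geometries, harmonic frequencies and energies are all computed at B3LYP-D3(BJ)/def2-SVP in the gas phase; 298.15 K, every species an ideal gas at 1 atm; the entropy term means minus the temperature times the entropy of the product side less that of the reactant side, so lost entropy shows as a plus. This step has an electronic reaction energy of -23.2 kcal/mol; in free energy it stands at -21.9 kcal/mol: a correction of +1.3 kcal/mol. The number of molecules stays the same, so translation and nearly all rotation carry over: the entropy term alone comes to +0.3 kcal/mol; the rest of the correction, +1.0 kcal/mol, is zero-point energy and thermal enthalpy. Leaving the class aside and counting all 17,607 computed steps in which one molecule becomes another, none larger than 26 non-hydrogen atoms, the middle one of the corrections is +0.1 kcal/mol; four in five stay between -1.6 kcal/mol and +3.1 kcal/mol; for a step whose class is not counted, that gives the rule by the count of molecules: the electronic reaction energy as it stands, margin 3.0 kcal/mol. For the 127 steps counted in this class alone the correction has a median of +1.4 kcal/mol and spans +0.3 kcal/mol to +2.5 kcal/mol in four cases of five; the step told here stands inside that range. With the class known, add 1.4 kcal/mol to a further step's electronic reaction energy to get the one in free energy, with a margin of 1.1 kcal/mol (how far that range reaches from its median: at least four in five of the counted steps stay within that margin); a margin here is on the correction alone, not on the reaction energy's own accuracy; 1.1 kcal/mol on a median correction of 1.4 kcal/mol: more than half: what the class adds for a further step is the direction of the correction more than a number. On this step the rule by the count of molecules adds nothing: -23.2 kcal/mol against -21.9 kcal/mol computed, 1.3 kcal/mol apart, inside the count's margin of 3.0 kcal/mol. By the class's rule the estimate is -23.2 kcal/mol plus 1.4 kcal/mol, or -21.8 kcal/mol: a gap of 0.1 kcal/mol to the computed -21.9 kcal/mol, inside that rule's margin of 1.1 kcal/mol; of the two the class's rule lands nearer.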